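In `C=C/[CH:1]=[C:8](C(F)(F)F)\[CH:4]=[CH:6]/[CH3:2]>>C=C[CH2:1]/[C:8](C(F)(F)F)=[CH:4]\[CH:6]=[CH2:2]`, the bond to be made is H2-C1 and the bond to be broken is H2-C2. As drawn, from left to right, this step is a [1,5]-sigmatropic hydrogen shift. The reactant `C=C/[CH:1]=[C:8](\[CH:4]=[CH:6]/[CH3:2])C(F)(F)F` is an open chain of seven carbon atoms with three conjugated double bonds. One end of the chain is a vinyl group, attached to C1; the other end is the methyl carbon C2, which carries H2 and two further hydrogens and is attached to C6. C1 carries one hydrogen and is doubly bonded to C8. C8 carries the trifluoromethyl group and is singly bonded to C4. C4 and C6 each carry one hydrogen and share a double bond, with C8 and C2 drawn on the same side of it. The path of H2 spans five carbons in a row: C2, C6, C4, C8 and C1. The trifluoromethyl group therefore stands next to the receiving carbon C1 and three bonds along the row from the donating carbon C2. Along the row, C2-C6 rises to a double bond, C4-C8 rises to a double bond, C6-C4 drops to a single bond and C8-C1 drops to a single bond. In the product `[CH2:2]=[CH:6]/[CH:4]=[C:8](\[CH2:1]C=C)C(F)(F)F`, C1 bears two hydrogens, the former H2 among them, and separates the vinyl group from the conjugated pair of double bonds C4-C8 and C2-C6. C2 is now a terminal methylene carbon, and C1 and C6 are drawn on the same side of the double bond between C8 and C4. Geometries from B3LYP-D3(BJ)/def2-SVP; on them electronic energies in the gas phase, barriers from the reactant at its lowest located minimum. This step's barrier reads 38.6 kcal/mol at B3LYP-D3(BJ)/def2-SVP and 40.2 kcal/mol at B3LYP-D3(BJ)/def2-TZVP, a move by +1.6 kcal/mol. In its class, 502 steps computed alike, the same change comes to +1.4 kcal/mol in the median and to between +0.7 kcal/mol and +1.9 kcal/mol in eight of ten: this step lies inside that span. A next step of this class computed alike: its barrier at B3LYP-D3(BJ)/def2-SVP plus the class's median, give or take 0.7 kcal/mol, is what to expect at B3LYP-D3(BJ)/def2-TZVP: it held in eight of ten or more of these steps. For this step too the sum came within the allowance: 40.0 kcal/mol, 0.2 kcal/mol from its barrier at B3LYP-D3(BJ)/def2-TZVP.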